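`[c:3]1(-[c:6]2nn[c:5]([n:7]2-[c:8]2[cH:9]ccc[c:2]2Cl)[CH2:4]Cc2nnc(o2)-c2ccc(C)cc2)ccncc1`
`[cH:10]1[c:17](-[c:11]2[c:13](-[c:14]3ccc(OC)cc3)cn[n:15]2CCO)[c:16](cc(c1)O)O`
`[c:24]1([n:23]c2ccccc2[n:21]1[CH2:22]C(=O)Nc1cc(ccc1C)C(C)C)-[c:20]1[cH:25]c(Cl)cc[c:18]1Cl`

We begin with a triazole ring, and N7 of that ring is bonded directly to C8 of a chlorophenyl ring: `[c:3]1(-[c:6]2nn[c:5]([n:7]2-[c:8]2[cH:9]ccc[c:2]2Cl)[CH2:4]Cc2nnc(o2)-c2ccc(C)cc2)ccncc1`, compound P. OrbMol v2 (a neural network potential) supplied both energies and geometries. Around N7-C8 of compound P, C5 bears a methylene carbon, C6 bears an aryl ring, C2 bears a chlorine and C9 bears a hydrogen. That methylene carbon leads on to an oxadiazole ring, which carries a methylphenyl ring, and the aryl ring on C6 is a pyridine held at the carbon opposite its nitrogen. The group joined through C6-C3 of compound P turns as well.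

Next we draw a pyrazole ring, with C11 bonded to C17 of a benzene ring carrying two hydroxy groups: `[cH:10]1[c:17](-[c:11]2[c:13](-[c:14]3ccc(OC)cc3)cn[n:15]2CCO)[c:16](cc(c1)O)O`, compound Q. Around C11-C17 of compound Q, C16 bears a hydroxy group, C10 bears a hydrogen, C13 bears an aryl ring and N15 bears a methylene carbon. The aryl ring on C13 is a benzene ring with a methoxy group opposite C14, and the methylene carbon on N15 starts an ethyl arm ending in a hydroxy group. The group joined through C14-C13 of compound Q turns as well.

Our last drawing is a benzimidazole, a benzene ring fused to an imidazole ring, whose C24 is bonded to C20 of a dichlorophenyl ring: `[c:24]1([n:23]c2ccccc2[n:21]1[CH2:22]C(=O)Nc1cc(ccc1C)C(C)C)-[c:20]1[cH:25]c(Cl)cc[c:18]1Cl`, compound R. Next to the axis of compound R, C18 bears a chlorine, C25 bears a hydrogen, N21 bears a methylene carbon and N23 is bare. The methylene carbon on N21 leads to an amide, and the amide nitrogen holds a benzene ring with methyl and isopropyl groups. In each the step is a biaryl-type turn through the plane.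

We now take each axis in turn and follow the atoms on its two edges. In the flat form of compound P C5 lines up with C9, and C6 with C2, and the twist about N7-C8 of compound P is about 70° in the form it leaves, 9° at the saddle and about 85° in the form it reaches. On the edge where C5 of compound P faces C9, the closest contact at the saddle point is H4···H9 at 1.72 Å. The potential imitates ωB97M-V/def2-TZVPD. In the flat form of compound Q C13 lines up with C10, and N15 with C16, and the twist about C11-C17 of compound Q goes from about 65° in the form it leaves to 1° at the saddle point and to about 60° in the form it reaches. Where C13 of compound Q passes C10, the nearest approach is C14···H10 at 2.13 Å. One transition state was located for each molecule, and others may exist. At the transition state N21 of compound R faces C25 and N23 faces C18, and in the form it leaves the twist of one ring against the other of compound R is about 65°, at the transition state 2°, in the form it reaches about 65°. Where N21 of compound R passes C25, H22···H25 closes to 1.91 Å in the transition state.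

With all three turns on the board, how do the barriers rank? Numbers mean gas-phase electronic energy, measured from the starting form. The board now reads a 30.1 kcal/mol barrier for compound P and a saddle point 17.4 kcal/mol above the start for compound Q. Beside those two we write an 11.4 kcal/mol barrier for compound R. One starting conformer of each molecule was followed. The end of compound P lies at 0.1 kcal/mol against the start, which counts as level, and the end of compound Q lies at 0.1 kcal/mol against the start, which counts as level. The barriers rise in the order compound R, compound Q, compound P. The step of compound R ends 2.1 kcal/mol above its start. These are different molecules, so a gap in barrier need not come from the axis alone.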